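Chlorine, an ethyl group and an ester group sit on the reacting atoms of this reaction: `Cl[C:3]#[N+:9][O-:1].CC[C:7]#[C:4]C(=O)OC>>CC[c:7]1[c:3](Cl)[n:9][o:1][c:4]1C(=O)OC`.

The step drawn here, read from left to right, is a 1,3-dipolar cycloaddition of a nitrile oxide to an alkyne.

What does the nitrile oxide hold at its reacting atoms? It is a chain of three atoms: C3, N9 and O1. C3 bears chlorine and is joined to N9 by a triple bond. N9 carries the formal positive charge. O1 is joined to N9 by a single bond, carries the formal negative charge and bears nothing else.

What does the alkyne hold? Its reacting atoms are C7 and C4, joined by a triple bond. C7 bears the ethyl group, attached through its methylene carbon. C4 bears the ester group, attached through its carbonyl carbon, and the methyl group of the ester sits on the oxygen at the far end of that group. The atoms of the ethyl and ester groups take part in none of the bond changes drawn.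

Which atoms of the two molecules become bonded? Two bonds form. C3-C7 forms between the carbon that bears chlorine and the carbon that bears the ethyl group. O1-C4 forms between the oxygen of the nitrile oxide and the carbon that bears the ester group. The drawing shows no bond that breaks.

What becomes of the two triple bonds? With the product's ring drawn in alternating bonds, C3-N9 drops to a double bond, and C7-C4 drops to a double bond.

How are the reacting atoms arranged at the saddle point? C3, N9, O1, C4 and C7 form a ring of five atoms there.

What is new in the product? It is one molecule with no formal charges and a ring found in neither partner, in which O1 links N9 to C4.

In this class two molecules meet at the saddle point; level, geometries and harmonic frequencies: B3LYP-D3(BJ)/def2-SVP; ideal gases, 298.15 K, 1 atm each; barriers count from the separated molecules.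

Added here are the changes in zero-point energy and thermal enthalpy and the entropy term, which is minus the temperature times the change in entropy.

In electronic energy 6.1 kcal/mol, in free energy 21.1 kcal/mol: this reaction's correction comes to +15.0 kcal/mol.

By itself the entropy term is +15.2 kcal/mol: two molecules that moved freely are one unit at the saddle point, and that motion is now vibration.

In the 118 reactions counted for this class the median correction is +13.4 kcal/mol, four in five from +11.8 kcal/mol to +15.2 kcal/mol; here it lies inside that range.

For a further reaction of the class: its electronic barrier plus 13.4 kcal/mol, margin 1.8 kcal/mol: enough in at least four of five counted reactions.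

Here: 19.5 kcal/mol by the sum, 21.1 kcal/mol by the calculation: 1.6 kcal/mol apart, inside the margin.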